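Let us start with what is drawn on the board. The diene `COC(=O)[C:3]1=[CH:7][CH:9]=[CH:5]C1` is a five-membered ring, and its four reacting carbons run C3, C7, C9, C5. C3 carries the methyl ester group; C5 sits next to the ring methylene. The partner `C[CH:6]=[O:4]` offers its carbonyl, C6 and O4, with a methyl group on C6. In the product `COC(=O)[C@@:3]12[CH:7]=[CH:9][C@@H:5](C1)[O:4][C@@H:6]2C`, C3-C6 is a new bond and C5-O4 is a new bond. C3-C7 drops to a single bond, C9-C5 drops to a single bond, and C7-C9 rises to a double bond. C6-O4 drops to a single bond. The reacting atoms form a ring of six atoms at the saddle point, and the approach we look at is endo.

What would one expect before any number? The forecaster reasoned that a carbonyl group is a poor partner for a neutral diene. It reasoned that the ester group pulls electron density out of the diene, and that this should weaken the electronic match further. The forecaster thought that C3 would be a difficult centre to approach with the methyl-bearing C6. It also reasoned that a cyclopentadiene ring is already shaped for cycloaddition, which should keep the barrier from being extreme. For the reaction energy, the forecaster expected a release of energy from trading two pi bonds for two sigma bonds. It reasoned that the loss of the carbonyl pi bond and the bicyclic skeleton should make that release smaller than for an all-carbon analogue.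

Now we need a convention: what follows is electronic energy at ωB97M-V/def2-TZVP on geometries from B3LYP-D3(BJ)/def2-SVP in the gas phase wherever nothing else is named, with each barrier counted from the separated molecules. For the saddle point the calculation finds a 20.4 kcal/mol barrier in electronic energy above the separated molecules at ωB97M-V/def2-TZVP//B3LYP-D3(BJ)/def2-SVP in the gas phase. On the height of the climb, the blind forecast of 25.0 kcal/mol for the barrier in electronic energy above the separated molecules at ωB97M-V/def2-TZVP//B3LYP-D3(BJ)/def2-SVP in the gas phase was 4.6 kcal/mol too high. The two sides of the equation are linked by a reaction energy in electronic energy between the separate, relaxed molecules of the two sides at ωB97M-V/def2-TZVP//B3LYP-D3(BJ)/def2-SVP in the gas phase that comes to -8.3 kcal/mol. The blind forecast of -15.0 kcal/mol for the reaction energy in electronic energy between the separate, relaxed molecules of the two sides at ωB97M-V/def2-TZVP//B3LYP-D3(BJ)/def2-SVP in the gas phase was 6.7 kcal/mol too low.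

The same saddle point can be quoted in other kinds of energy, and we walk through them in order. As a first correction, going from electronic energy to electronic energy with zero-point energy at B3LYP-D3(BJ)/def2-SVP in the gas phase raises the barrier, counted from the separated molecules, by 2.5 kcal/mol. The enthalpy of activation is the difference in enthalpy between the transition state and the reactants, thermal energy included. For this quantity, going from electronic energy to enthalpy at B3LYP-D3(BJ)/def2-SVP in the gas phase raises the barrier, counted from the separated molecules, by 1.4 kcal/mol. Next on the board, going from electronic energy to free energy (harmonic, 1 atm) at B3LYP-D3(BJ)/def2-SVP in the gas phase raises the barrier, counted from the separated molecules, by 15.8 kcal/mol. With the other treatment of the soft vibrations we write down a 36.4 kcal/mol barrier in free energy (low modes after Grimme, 1 atm) above the separated molecules at ωB97M-V/def2-TZVP//B3LYP-D3(BJ)/def2-SVP in the gas phase. Changing the standard state leaves us with a 34.5 kcal/mol barrier in free energy (low modes after Grimme, 1 M) above the separated molecules at ωB97M-V/def2-TZVP//B3LYP-D3(BJ)/def2-SVP in the gas phase.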